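`COc1cccc([C:8]2=[C:7](C(F)(F)F)[CH2:4][C:6](=[O:3])[CH2:9]2)c1>>COc1cccc([C:8]([C:7](C(F)(F)F)=[CH2:4])=[CH2:9])c1.[C-:6]#[O+:3]`

`C[Si](C)(C)C[C:8]1=[C:7](C(F)(F)F)[CH2:4][C:6](=[O:3])[CH2:9]1>>C[Si](C)(C)C[C:8]([C:7](C(F)(F)F)=[CH2:4])=[CH2:9].[C-:6]#[O+:3]`

Read from left to right, both reactions drawn here are of one class: each is a cheletropic loss of carbon monoxide from a cyclic ketone to a diene.

Both reactions start from one core, a five-membered cyclic ketone with one double bond in the ring. The carbonyl carbon C6 bears O3 and stands between two methylene carbons, C4 and C9. C4 is bonded to C7, C9 is bonded to C8, and C7 and C8 share the ring double bond. C7 carries a trifluoromethyl group in both reactants. The bonds that break are C4-C6 and C9-C6, and no bond forms between atoms that were apart. In the carbon chain that remains, C4-C7 rises to a double bond, C8-C9 rises to a double bond, and C7-C8 drops to a single bond. C6-O3 goes from the double bond of the ketone to the triple bond of carbon monoxide.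

The one group that is changed sits on C8. In the 3-methoxyphenyl member, C8 bears a benzene ring with a methoxy group meta to the point of attachment; in the (trimethylsilyl)methyl member, C8 bears a methylene group whose silicon carries three methyl groups. C8 keeps its three neighbours: no drawn bond to it breaks or forms, and its two ring bonds change order. It stands next to C9, an atom that gives up its bond to C6.

The products are carbon monoxide, drawn with a formal negative charge on C6 and a formal positive charge on O3, and an open-chain diene: C4 and C9 are its methylene ends, C7 holds the trifluoromethyl group and C8 the changed group.

The numbers compared are electronic energies at B3LYP-D3(BJ)/def2-SVP; both media use one set of geometries, optimised in the gas phase; the two barriers have the same kind of zero: the reactant at its lowest located minimum; gaps of 1.0 kcal/mol or less are left uncalled. In the gas phase, the 3-methoxyphenyl member has a barrier of 55.9 kcal/mol and the (trimethylsilyl)methyl member one of 56.4 kcal/mol: the two lie 0.5 kcal/mol apart, too close to call. In a conductor-like polarizable continuum model of acetonitrile the barrier is 57.8 kcal/mol for the 3-methoxyphenyl member and 58.9 kcal/mol for the (trimethylsilyl)methyl member: the 3-methoxyphenyl member has the lower barrier, by 1.1 kcal/mol. From the gas phase to the conductor-like model of acetonitrile the 3-methoxyphenyl member's barrier moves by +1.9 kcal/mol and the (trimethylsilyl)methyl member's by +2.5 kcal/mol; with its sign, as the (trimethylsilyl)methyl member's barrier less the 3-methoxyphenyl member's, the gap reads +0.5 kcal/mol and then +1.1 kcal/mol: a move of 0.6 kcal/mol. Among 320 counted pairs that 264 reactions of the class form, a barrier's move has a median size of 2.0 kcal/mol, a gap's move one of 0.3 kcal/mol, and eight of ten gaps move by no more than 0.6 kcal/mol; the order that is called in the gas phase, in 131 pairs, stands in the conductor-like model of acetonitrile in 116, is turned round in none and is too close to call in 15; this pair is among those counted. For a further pair of this class, the estimate of the gap in the conductor-like model of acetonitrile is the gap in the gas phase, to within 0.6 kcal/mol in eight cases of ten; the barriers themselves move at least twice as far: 2.0 kcal/mol in the median against 0.3 kcal/mol; the 0.6 kcal/mol comes from the spread of the gaps' moves and says nothing of the error of the continuum model. With 0.6 kcal/mol, the move of this pair's gap lies within the allowance of 0.6 kcal/mol; and an order that cannot be called in the gas phase is called in the conductor-like model of acetonitrile: the lower barrier is the 3-methoxyphenyl member's.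

How often such an estimate holds was counted on some computed cases of the class; for further cases it may hold less often.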